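`CC(=O)N(C)[C:9](C)(C)[C:1](=O)[N:4]=[N+:3]=[N-:6]>>CC(=O)N(C)[C:9](C)(C)[N:4]=[C:1]=O.[N:3]#[N:6]`

`C[Si](C)(C)O[C:9](C)(C)[C:1](=O)[N:4]=[N+:3]=[N-:6]>>C[Si](C)(C)O[C:9](C)(C)[N:4]=[C:1]=O.[N:3]#[N:6]`

The pair shown is made of two reactions of a single class: from left to right as drawn, a Curtius rearrangement each time.

Both reactions share one frame: a carbon C9 with two methyl groups is bonded to the carbonyl carbon C1, and C1 carries the azide chain N4, N3, N6 through N4. Each left-hand side is a single molecule, an acyl azide. Each right-hand side consists of two molecules: an isocyanate, in which N4 is bonded to C9 and to C1, and molecular nitrogen, made up of N3 and N6. The bond C9-N4 is new on the right-hand side, whereas C9-C1 and N4-N3 are gone. C1-N4, a single bond on the left-hand side, rises to a double bond, and N3-N6, drawn double on the left-hand side, is drawn triple on the right-hand side. The two members differ in one group on C9. In the acetyl(methyl)amino member, this group is bonded to C9 through a nitrogen that also bears a methyl group and an acetyl group. In the trimethylsiloxy member, it is bonded to C9 through an oxygen that also bears a silicon with three methyl groups. On both sides the changed group stands on C9, itself an atom whose bonds change: C9 links it to C1 on the left-hand side and to N4 on the right-hand side.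

The structures of reactants and products were optimised once, at B3LYP-D3(BJ)/def2-SVP, and both levels use them; either member's reaction energy is a difference between the separate, relaxed molecules of the two sides: right-hand side less left-hand side; only the level changes; the reaction energies stay electronic and in the gas phase; lower means further towards the negative; at 1.0 kcal/mol or less apart, two reaction energies are too close to call. For the reaction energy at M06-2X/def2-TZVP the calculation returns -52.9 kcal/mol for the acetyl(methyl)amino member and -57.9 kcal/mol for the trimethylsiloxy member, so that the trimethylsiloxy member lies 5.0 kcal/mol lower. Taken at ωB97M-V/def2-TZVP, the reaction energy is -53.2 kcal/mol in the acetyl(methyl)amino member's case and -58.6 kcal/mol in the trimethylsiloxy member's: a difference of 5.4 kcal/mol, and the trimethylsiloxy member lies lower. Run the trimethylsiloxy member's reaction forwards and the acetyl(methyl)amino member's backwards, on paper: the energy of that exchange is the trimethylsiloxy member's reaction energy less the acetyl(methyl)amino member's. Putting ωB97M-V/def2-TZVP in place of M06-2X/def2-TZVP shifts the acetyl(methyl)amino member's reaction energy by -0.3 kcal/mol and the trimethylsiloxy member's by -0.7 kcal/mol; that takes the difference from -5.0 kcal/mol to -5.4 kcal/mol: a change of 0.4 kcal/mol. From 203 reactions of this class 297 pairs were formed and counted: one reaction energy shifts by 0.2 kcal/mol and a pair's difference by 0.1 kcal/mol (median sizes); in eight pairs out of ten the difference changes by 0.3 kcal/mol at most; for the 143 pairs that can be ranked at M06-2X/def2-TZVP, the ranking at ωB97M-V/def2-TZVP is the same in 138, reversed in none and too close to call in 5; this pair is part of that count. For a pair of the class that was not counted, the difference at ωB97M-V/def2-TZVP can be put equal to the one at M06-2X/def2-TZVP, a rule that is off by 0.3 kcal/mol or less eight times out of ten; the ranking is kept in 138 of 143 ranked pairs; for a single reaction energy the median shift is 0.2 kcal/mol, two times the difference's 0.1 kcal/mol or more; the accuracy of either level is not what these counts test. The rule, applied to this pair, misses by 0.4 kcal/mol, outside the 0.3 kcal/mol allowed; the ranking is the same both times: the trimethylsiloxy member lies lower at M06-2X/def2-TZVP and at ωB97M-V/def2-TZVP.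

How often such an estimate holds was counted on some computed cases of the class; for further cases it may hold less often.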